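`C/[CH:3]=[CH:2]\N[NH:7][CH:8]=O`

The ring of atoms in which the bonds change has four members at the saddle point, C2, C3, C8 and N7, and the reaction as drawn is `C/[CH:3]=[CH:2]\N[NH:7][CH:8]=O>>C[CH:3]([CH:8]=O)[CH:2]1N[NH:7]1`. In this step a carbon-carbon bond forms, a carbon-nitrogen bond forms, a carbon-nitrogen bond breaks and a carbon-carbon double bond becomes a single bond; the steps of its class, steps that start from one molecule, taken from two public data sets and computed anew, all share this pattern of bonds between the same elements. The class takes in which changing bonds share an atom and leaves out all else in a structure; in size the members go up to 10 non-hydrogen atoms. The reactant is one open chain: a methyl group on C3, a carbon-carbon double bond from C3 to C2, then two nitrogens in a row, each with one hydrogen, and a formyl group at the end. C3 carries the methyl group and one hydrogen. C2 carries one hydrogen and the unlabelled nitrogen, and the methyl group and that nitrogen are drawn on the same side of the double bond. N7 sits between the unlabelled nitrogen and C8, the carbon of the formyl group. N7-C8 breaks and C8-C3 forms. N7-C2 forms, and C2-C3 drops to a single bond. In the product, a diaziridine ring of C2, N7 and the unlabelled nitrogen is new; C2 bears one hydrogen and C3 as its substituent, and C3 bears the formyl group beside its methyl group and one hydrogen. The two barriers are taken from the minimum at the reactant end of the path; one level serves throughout, B3LYP-D3(BJ)/def2-SVP in the gas phase, for geometries and harmonic frequencies too; in this class one molecule passes through the saddle point. To the electronic barrier is added the change in zero-point energy, the energy that a molecule's vibrations keep even at absolute zero. This step's barrier goes from 74.5 kcal/mol in electronic energy to 73.6 kcal/mol with zero-point energy: by -0.9 kcal/mol. Among 180 steps of this class the correction runs from -3.8 kcal/mol to -1.2 kcal/mol in four cases of five, with -2.0 kcal/mol as its median; the step told here lies over that range. An estimate for a further step of the class: its electronic barrier with 2.0 kcal/mol taken off, give or take 1.8 kcal/mol; at least four counted steps in five bear that out. Here: 72.5 kcal/mol with the median correction, 73.6 kcal/mol by the calculation: 1.1 kcal/mol apart, inside the margin; the margin is the longer of that range's two sides from the median, so a step beyond the end nearer the median can still lie inside it.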